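On one side of the step stands `[CH:1]#[N+:4][S-:9]`. Its carbon C1 carries one hydrogen and is triple-bonded to N4, and N4 is bonded to the terminal sulfur S9; the positive formal charge sits on N4 and the negative one on S9. On the other side stands `C/[CH:6]=[N:2]/c1ccc(F)cc1`. Here C6 carries a methyl group and a hydrogen and is double-bonded to N2, and N2 carries a phenyl ring with a fluorine opposite the point of attachment.

What do these two molecules make? The product as drawn is `C[C@@H:6]1[CH:1]=[N:4][S:9][N:2]1c1ccc(F)cc1`. C1-C6 forms and S9-N2 forms, and C6-N2 drops to a single bond. C1-N4 is drawn double in the product. The ring of the product has five atoms: C6, C1, N4, S9 and N2. The methyl group stays on C6, the fluorinated phenyl ring stays on N2, and both formal charges are gone.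

As drawn, from left to right, this step is a 1,3-dipolar cycloaddition of a nitrile sulfide to an imine. This way round is one of two ways in which these two partners could add; calculation alone does not settle which way such partners take in an experiment.

On which structures do the energies rest? The saddle point and the minima on both sides were optimised at B3LYP-D3(BJ)/def2-SVP, and each other level here is a single point on those geometries. That leaves open questions. How high does the saddle point stand above the separated molecules, how far does that number differ from level to level, and how much energy lies between the two sides of the step?

What follows is electronic energy at B3LYP-D3(BJ)/def2-SVP in the gas phase, with each barrier counted from the separated molecules, wherever nothing else is named.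

Take the shifts ahead of the barriers. What does the dispersion term do at the geometry's own level? At B3LYP-D3(BJ)/def2-SVP, in electronic energy, the D3(BJ) dispersion term lowers the barrier, counted from the separated molecules, by 8.2 kcal/mol.

Three further levels remain, each reached from the geometry's own level. Going from B3LYP-D3(BJ)/def2-SVP to M06-2X/6-31G(d)//B3LYP-D3(BJ)/def2-SVP, in electronic energy in the gas phase, raises the barrier, counted from the separated molecules, by 5.7 kcal/mol. The second of the three comes next. Going from B3LYP-D3(BJ)/def2-SVP to PBE0-D3(BJ)/def2-TZVP//B3LYP-D3(BJ)/def2-SVP, in electronic energy in the gas phase, raises the barrier, counted from the separated molecules, by 1.4 kcal/mol. The third closes the series. Going from B3LYP-D3(BJ)/def2-SVP to ωB97M-V/def2-TZVP//B3LYP-D3(BJ)/def2-SVP, in electronic energy in the gas phase, raises the barrier, counted from the separated molecules, by 7.1 kcal/mol.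

With the shifts settled, what are the barriers themselves, in the same order of levels? Level after level on the same structures (the saddle point and the minima on both sides, from B3LYP-D3(BJ)/def2-SVP), the barrier in electronic energy above the separated molecules in the gas phase reads 9.4 kcal/mol at B3LYP-D3(BJ)/def2-SVP, 17.6 kcal/mol at B3LYP/def2-SVP, 15.1 kcal/mol at M06-2X/6-31G(d), 10.8 kcal/mol at PBE0-D3(BJ)/def2-TZVP and 16.5 kcal/mol at ωB97M-V/def2-TZVP.

One question remains: how much energy separates the two sides of the step?

Starting from the geometry's own level, the calculation arrives at a reaction energy that comes to -27.7 kcal/mol in electronic energy between the separate, relaxed molecules of the two sides at B3LYP-D3(BJ)/def2-SVP in the gas phase. Then comes a reaction energy that comes to -19.4 kcal/mol in electronic energy between the separate, relaxed molecules of the two sides at B3LYP/def2-SVP//B3LYP-D3(BJ)/def2-SVP in the gas phase. Next stands a reaction energy that comes to -31.4 kcal/mol in electronic energy between the separate, relaxed molecules of the two sides at M06-2X/6-31G(d)//B3LYP-D3(BJ)/def2-SVP in the gas phase. The series goes on with a reaction energy that comes to -35.9 kcal/mol in electronic energy between the separate, relaxed molecules of the two sides at PBE0-D3(BJ)/def2-TZVP//B3LYP-D3(BJ)/def2-SVP in the gas phase. It closes with a reaction energy that comes to -35.4 kcal/mol in electronic energy between the separate, relaxed molecules of the two sides at ωB97M-V/def2-TZVP//B3LYP-D3(BJ)/def2-SVP in the gas phase.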